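`O=[S:10]1(=O)[CH2:8][CH:4]=[CH:2][CH:6]=[C:1](C(F)(F)F)[CH2:7]1>>O=[S:10]=O.FC(F)(F)[C:1](/[CH:6]=[CH:2]\[CH:4]=[CH2:8])=[CH2:7]`

`C[C:1]1=[CH:6][CH:2]=[CH:4][CH2:8][S:10](=O)(=O)[CH2:7]1>>C[C:1](/[CH:6]=[CH:2]\[CH:4]=[CH2:8])=[CH2:7].O=[S:10]=O`

Read from left to right, both reactions drawn here are of one class: each is a cheletropic loss of sulfur dioxide from a 2,7-dihydrothiepine 1,1-dioxide to a hexa-1,3,5-triene whose middle double bond is cis along the chain.

The ring and the bonds that change stay the same in both reactions. The ring has seven atoms, one sulfur and six carbons, and the sulfur carries two oxygen atoms. In the trifluoromethyl member and the methyl member alike, S10 is bonded to the methylene carbons C7 and C8, and the ring runs from C8 through C4, C2, C6 and C1 to C7. The drawn ring double bonds are C4-C2 and C6-C1. Two bonds break, C8-S10 and C7-S10, and no bond forms between atoms that were apart. Each of C8-C4, C2-C6 and C1-C7 rises to a double bond, and each of C4-C2 and C6-C1 drops to a single bond. The one group that is changed sits on C1: a trifluoromethyl group in the trifluoromethyl member, a methyl group in the methyl member. C1 has no bond to S10. It stands next to C7, an atom that loses its bond to S10, and it is an end of both C1-C7 and C6-C1. The products are sulfur dioxide and an open-chain triene with C8 and C7 as its methylene ends and the group still on C1.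

The zero of both barriers is the reactant at its lowest located minimum; every barrier below is an electronic energy at B3LYP-D3(BJ)/def2-SVP; each structure is the one optimised in the gas phase, and the solvent model is laid on it by a single point; no lower barrier is named where the two lie within 1.0 kcal/mol.

The trifluoromethyl member comes to a barrier of 20.7 kcal/mol in the gas phase, the methyl member to one of 20.0 kcal/mol; at 0.7 kcal/mol apart the two are too close to call.

In a conductor-like polarizable continuum model of acetonitrile, the trifluoromethyl member has a barrier of 22.5 kcal/mol and the methyl member one of 20.6 kcal/mol: the methyl member has the lower one, by 1.9 kcal/mol.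

The barriers move by +1.8 kcal/mol for the trifluoromethyl member and by +0.6 kcal/mol for the methyl member between the gas phase and the conductor-like model of acetonitrile; with its sign, as the methyl member's barrier less the trifluoromethyl member's, the gap reads -0.7 kcal/mol and then -1.9 kcal/mol: a move of 1.2 kcal/mol.

Across 128 counted pairs of 92 reactions in this class, 1.2 kcal/mol is the median size of a barrier's move and 0.3 kcal/mol that of a gap's; eight of ten gaps move by 0.6 kcal/mol or less; where the gap is called in the gas phase, in 67 pairs, the order holds in the conductor-like model of acetonitrile in 61, turns in none and is too close to call in 6; this pair is among those counted.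

Turning to a further pair of the class, the estimate of the gap in the conductor-like model of acetonitrile is the gap in the gas phase, to within 0.6 kcal/mol in eight cases of ten; the barriers themselves move at least twice as far: 1.2 kcal/mol in the median against 0.3 kcal/mol; these numbers leave aside how near the continuum model comes to the truth.

With 1.2 kcal/mol, the move of this pair's gap lies beyond the 0.6 kcal/mol that eight of ten keep; the order of the two is too close to call in the gas phase and called in the conductor-like model of acetonitrile, with the methyl member the lower.

How often such an estimate holds was counted on some computed cases of the class; for further cases it may hold less often.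

Outside that comparison, on the same geometries, the more reliable ωB97M-V/def2-TZVP gives gas-phase barriers of 37.5 kcal/mol for the trifluoromethyl member and 37.4 kcal/mol for the methyl member.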